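Look at the board with me: `Fc1cc(F)cc([CH2:6][OH:4])c1.C1CC1[N:8]=[CH2:9]>>Fc1cc(F)cc([CH:6]=[O:4])c1.C1CC1[NH:8][CH3:9]`. What did the forecaster think first on seeing these structures? The forecaster pictured one cyclic transition state in which H4 would move to N8 while H6 would move from C6 to C9, and it expected the carbon-oxygen bond of the alcohol to tighten to a carbonyl as the C9-N8 double bond dropped to a single bond.

As drawn, from left to right, this step is an uncatalysed transfer of two hydrogens from an alcohol to an imine. You will need two names from here on: partner A is `[OH:4][CH2:6]c1cc(F)cc(F)c1`, which bears H4, H6, O4 and C6, and partner B is `[CH2:9]=[N:8]C1CC1`, which bears N8 and C9.

How hard should this be? The forecaster reasoned that no catalyst or metal was there to mediate the step, so the atoms of the cycle would have to carry the whole redox rearrangement at once. And the substituents? The forecaster judged that they would work against the step. It reasoned that the two fluorines would pull electron density from C6 and make H6 less willing to leave. It thought the cyclopropyl group on N8 would help N8 accept the proton but make C9 a slightly poorer acceptor of the hydride.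

Which shift should be the harder part, then? The forecaster reasoned that the hydride shift would be the harder part and would trail the proton shift. The forecaster pictured H4 well on its way to N8 and H6 closer to midway between C6 and C9. And where on the path should you look for the transition state? The forecaster reasoned that an aldehyde and an amine replacing an alcohol and an imine would offer no large driving force either way. The transition state should then lie near the middle of the path. The forecaster concluded with one figure for the barrier and one length each for H6-C9 and H4-N8.

Now to the calculation, and you start with the geometry. How far apart are H6 and C9? The optimised structures have H6-C9 at 1.11 Å at the product end of the path and H6-C9 at 1.49 Å at the transition state. The forecast of 1.45 Å for H6-C9 is 0.04 Å shorter than the calculated value and counts as a hit.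

What about the nitrogen end? The same two points of the path give H4-N8 at 1.02 Å at the product end of the path and H4-N8 at 1.17 Å at the transition state. The forecast of 1.25 Å for H4-N8 is 0.08 Å longer than the calculated value and counts as a hit.

And the two bonds that break? For H6 leaving C6, the computed lengths are H6-C6 at 1.11 Å at the reactant end of the path and H6-C6 at 1.29 Å at the transition state. For H4 leaving O4, you find O4-H4 at 0.99 Å at the reactant end of the path and O4-H4 at 1.32 Å at the transition state.

Next come the bond orders: by bond order is meant the Wiberg bond order in the IAO basis, by charge the IAO charge, at B3LYP-D3(BJ)/def2-SVP. Between the heavy atoms, the saddle point has a C6-O4 bond order of 1.29 at the transition state and a C9-N8 bond order of 1.43. On the side of the new bonds, H6-C9 has made 38% of its change in bond order, and H4-N8 has made 58% of its change in bond order. On the side of the old ones, H6-C6 has made 40% of its change in bond order, and O4-H4 has made 59% of its change in bond order. Across all four, the four forming and breaking bonds have made 49% of their change in bond order on average, and the calculation adds a synchronicity of 0.87 at the transition state. So where on the path does the saddle point lie? The blind forecast that the transition state would be central holds: the transition state is central.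

And the orbitals of the two partners? The gap from the HOMO of partner A to the LUMO of partner B at B3LYP-D3(BJ)/def2-SVP, 6.7 eV, is larger than the gap from the HOMO of partner B to the LUMO of partner A at B3LYP-D3(BJ)/def2-SVP, 6.2 eV.

Time for the energies. What follows is electronic energy at ωB97M-V/def2-TZVP on geometries from B3LYP-D3(BJ)/def2-SVP in the gas phase, with each barrier counted from the complex of the two partners, wherever nothing else is named. What does the step give overall? You get a -2.4 kcal/mol reaction energy in electronic energy between the minima at the two ends of the path at ωB97M-V/def2-TZVP//B3LYP-D3(BJ)/def2-SVP in the gas phase.

What does it cost to bend the two molecules into shape? It takes 57.4 kcal/mol of electronic energy to distort partner A into its transition-state shape at B3LYP-D3(BJ)/def2-SVP in the gas phase. It takes 7.8 kcal/mol of electronic energy to distort partner B into its transition-state shape at B3LYP-D3(BJ)/def2-SVP in the gas phase. Against that bill stands an electronic interaction energy of -48.2 kcal/mol between the two distorted partners at the transition state at B3LYP-D3(BJ)/def2-SVP in the gas phase. The climb from the separated molecules comes out as a barrier of 17.1 kcal/mol in electronic energy above the separated molecules at B3LYP-D3(BJ)/def2-SVP in the gas phase.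

So how high is the step from the complex? The calculation arrives at a barrier of 38.2 kcal/mol in electronic energy above the complex of the two partners at ωB97M-V/def2-TZVP//B3LYP-D3(BJ)/def2-SVP in the gas phase. The blind forecast of 33.0 kcal/mol for the barrier in electronic energy above the complex of the two partners at ωB97M-V/def2-TZVP//B3LYP-D3(BJ)/def2-SVP in the gas phase lies 5.2 kcal/mol under the calculated value.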